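`N#Cc1cccc([C:1](/[CH:5]=[CH:2]\[CH:8]=[CH2:7])=[CH2:9])c1`

Let us start with the bonds. C7-C9 forms, and that is the one new bond of the step. Around it the double bonds change places: C7-C8 drops to a single bond, C8-C2 rises to a double bond, C2-C5 drops to a single bond, C5-C1 rises to a double bond, and C1-C9 drops to a single bond. We write the open chain as `N#Cc1cccc([C:1](/[CH:5]=[CH:2]\[CH:8]=[CH2:7])=[CH2:9])c1`. It has three double bonds in a row, two methylene ends at C7 and C9, and the aryl group with its cyano group on C1. C7 and C9 are the two ends of the chain C9, C1, C5, C2, C8, C7, so joining them closes a ring. The product `N#Cc1cccc([C:1]2=[CH:5][CH:2]=[CH:8][CH2:7][CH2:9]2)c1` is a cyclohexadiene ring of six carbons that still carries the aryl group on C1.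

So much the drawing tells us, and now we need energies. How high is the saddle point above the open triene, and how does that number look when we keep the structures and change the level? The stationary points, meaning the saddle point and the minima on both sides, were optimised at B3LYP-D3(BJ)/def2-SVP, and every other level is a single point on those structures. Our convention goes on the board once: what follows is electronic energy at B3LYP-D3(BJ)/def2-SVP in the gas phase wherever nothing else is named, with each barrier counted from the reactant at its lowest located minimum.

At the geometry's own level we have a barrier in electronic energy above the reactant at its lowest located minimum at B3LYP-D3(BJ)/def2-SVP in the gas phase that comes to 23.9 kcal/mol. For the ring closure as a whole we write down a -21.8 kcal/mol reaction energy in electronic energy between the separate, relaxed molecules of the two sides at B3LYP-D3(BJ)/def2-SVP in the gas phase.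

Now we keep the basis set and take the next name in the row. Here the calculation gives a barrier in electronic energy above the reactant at its lowest located minimum at PBE0-D3(BJ)/def2-SVP//B3LYP-D3(BJ)/def2-SVP in the gas phase that comes to 22.5 kcal/mol. Against our starting point, going from B3LYP-D3(BJ)/def2-SVP to PBE0-D3(BJ)/def2-SVP//B3LYP-D3(BJ)/def2-SVP, in electronic energy in the gas phase, lowers the barrier, counted from the reactant at its lowest located minimum, by 1.4 kcal/mol. Beside it stands a -27.4 kcal/mol reaction energy in electronic energy between the separate, relaxed molecules of the two sides at PBE0-D3(BJ)/def2-SVP//B3LYP-D3(BJ)/def2-SVP in the gas phase.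

What do the two remaining levels say, which share a name in front and differ in what stands behind the slash? With one of them we find a barrier in electronic energy above the reactant at its lowest located minimum at ωB97X-D/6-311+G(d,p)//B3LYP-D3(BJ)/def2-SVP in the gas phase that comes to 26.9 kcal/mol. In terms of the shift, going from B3LYP-D3(BJ)/def2-SVP to ωB97X-D/6-311+G(d,p)//B3LYP-D3(BJ)/def2-SVP, in electronic energy in the gas phase, raises the barrier, counted from the reactant at its lowest located minimum, by 3.0 kcal/mol. The closure itself comes with a -22.9 kcal/mol reaction energy in electronic energy between the separate, relaxed molecules of the two sides at ωB97X-D/6-311+G(d,p)//B3LYP-D3(BJ)/def2-SVP in the gas phase.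

Then the other basis set. The single points yield a barrier in electronic energy above the reactant at its lowest located minimum at ωB97X-D/def2-TZVP//B3LYP-D3(BJ)/def2-SVP in the gas phase that comes to 27.0 kcal/mol. The ring closure has a -22.9 kcal/mol reaction energy in electronic energy between the separate, relaxed molecules of the two sides at ωB97X-D/def2-TZVP//B3LYP-D3(BJ)/def2-SVP in the gas phase. And for the final entry on the board, going from B3LYP-D3(BJ)/def2-SVP to ωB97X-D/def2-TZVP//B3LYP-D3(BJ)/def2-SVP, in electronic energy in the gas phase, raises the barrier, counted from the reactant at its lowest located minimum, by 3.1 kcal/mol.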